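`COc1ccc([C@H:7]2[CH2:1][CH:8]=[N:5]2)cc1`

A para-methoxyphenyl group and one hydrogen sit on C7, C1 next to it is a methylene, C8 bears one hydrogen, and N5 bears just its ring bonds: that is what the drawing `COc1ccc([C@H:7]2[CH2:1][CH:8]=[N:5]2)cc1>>COc1ccc(/[CH:7]=[N:5]\[CH:8]=[CH2:1])cc1` puts on the reacting atoms. The step drawn here, read from left to right, is a four-electron ring opening of a 1-azetine.

Reactant first. C7, C1, C8 and N5 make up a four-membered ring, read round in that order, and the one double bond of this ring is the imine bond C8-N5. C7 is the stereocentre of the molecule. Its four neighbours are N5, C1, a carbon of the benzene ring and a hydrogen, which makes it a benzylic carbon bonded to the imine nitrogen. C1 stands between C7 and C8 and bears two hydrogens. The methoxy group stands para to C7 on the benzene ring, and its bonds and those of the benzene ring stay as drawn.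

Now the bonds. C1-C7 breaks, and this is the one bond lost in the step; with it the ring opens. C1-C8 rises to a double bond, N5-C7 rises to a double bond, and C8-N5 drops to a single bond. Every hydrogen stays on its carbon.

The product is an open chain with two new double bonds linked through N5. C1 is now a terminal methylene on C8, and C7 is now a trigonal carbon bearing the aryl ring and one hydrogen, its stereocentre gone, with the aryl ring and the vinyl group drawn cis across N5-C7.

Geometries from B3LYP-D3(BJ)/def2-SVP; on them electronic energies in the gas phase, barriers from the reactant at its lowest located minimum. From B3LYP/def2-SVP to B3LYP-D3(BJ)/def2-SVP this step's barrier goes from 35.0 kcal/mol to 34.4 kcal/mol: by -0.6 kcal/mol. Among the 328 steps of its class computed alike the median move is -0.3 kcal/mol; between -1.3 kcal/mol and +0.3 kcal/mol lie eight of ten: this step lies inside that span. Between B3LYP/def2-SVP and B3LYP-D3(BJ)/def2-SVP the class's median move is small, -0.3 kcal/mol: on a next step of this class computed alike it is the allowance that counts: 1.0 kcal/mol around the barrier at B3LYP/def2-SVP with the median added, as in eight of ten or more of these steps. Tried on this step: 34.7 kcal/mol expected, 34.4 kcal/mol found at B3LYP-D3(BJ)/def2-SVP: off by 0.3 kcal/mol, inside the allowance.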